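Both reactions start from the same azide, `C=CC[N:9]=[N+:2]=[N-:6]`, which carries an allyl group on N9. Its partner is `C[C:1](C)=[CH:8]CC#N` in the cyanomethyl member and `COC(=O)O[CH:8]=[C:1](C)C` in the methoxycarbonyloxy member. In both alkenes, C1 bears two methyl groups and C8 bears one hydrogen and the group that varies. The cyanomethyl member is drawn as `C=CC[N:9]=[N+:2]=[N-:6].C[C:1](C)=[CH:8]CC#N>>C=CC[N:9]1[N:2]=[N:6][C@@H:8](CC#N)[C:1]1(C)C`. Two bonds form: N9-C1 and N6-C8. The product is a five-membered ring of three nitrogens and two carbons.

Where does the change sit? It sits on C8, an atom that gains a bond. In one member, a methylene stands between C8 and the cyano group. In the other, an oxygen of the methoxycarbonyloxy group is joined directly to C8.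

What should this change do to the barrier? The forecaster reasoned that the cyano group would act on the alkene only weakly, through an inductive pull. The forecaster expected the oxygen on C8 to polarize the double bond, with C1 as the nucleophilic end and C8 as the electrophilic end. It reasoned that N6 would prefer a nucleophilic carbon. It thought that bonding N6 to C8 would be a mismatch that should raise the barrier. The forecaster expected the cyanomethyl member to have the lower barrier, and it guessed a size for the gap.

The setting, unless another is named: electronic energy, ωB97M-V/def2-TZVP//B3LYP-D3(BJ)/def2-SVP, the gas phase, with a barrier measured from the separated molecules. On the order of the two members, the blind forecast that the cyanomethyl member would have the lower barrier holds: the barrier in electronic energy above the separated molecules at ωB97M-V/def2-TZVP//B3LYP-D3(BJ)/def2-SVP in the gas phase for the methoxycarbonyloxy member, 21.7 kcal/mol, is higher than that for the cyanomethyl member, 19.4 kcal/mol. The blind forecast of 2.0 kcal/mol for the gap by which the cyanomethyl member would lie below the other, both barriers taken in electronic energy above the separated molecules at ωB97M-V/def2-TZVP//B3LYP-D3(BJ)/def2-SVP in the gas phase, came out 0.3 kcal/mol too small, which counts as a hit. In the calculation, the barrier in electronic energy above the separated molecules at ωB97M-V/def2-TZVP//B3LYP-D3(BJ)/def2-SVP in the gas phase of the methoxycarbonyloxy member lies 2.3 kcal/mol above that of the cyanomethyl member.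

What do the two transition states look like? Bond orders are Wiberg bond orders in the IAO basis and charges are IAO charges, at B3LYP-D3(BJ)/def2-SVP. The transition state is early in both members.

Which atom comes up next? The varied group stands on C8, where N6 arrives. The charge on C8 at the transition state of the methoxycarbonyloxy member, 0.02 e, is more positive than that at the transition state of the cyanomethyl member, -0.16 e.

And the carbon at the other end of the double bond, where N9 arrives? The charge on C1 at the transition state of the cyanomethyl member, 0.09 e, is more positive than that at the transition state of the methoxycarbonyloxy member, 0.06 e.

What about the nitrogens and the two forming bonds? The two members are about the same in the mean share of their change in bond order that the two forming bonds have made, the charge on N9, the charge on N6 and the synchronicity, all at the transition state.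

Where does the step end? For the closed ring, the reaction energy in electronic energy between the separate, relaxed molecules of the two sides at ωB97M-V/def2-TZVP//B3LYP-D3(BJ)/def2-SVP in the gas phase for the cyanomethyl member, -33.6 kcal/mol, is lower than that for the methoxycarbonyloxy member, -31.8 kcal/mol.

And the barriers at the level used for the geometries? The barrier in electronic energy above the separated molecules at B3LYP-D3(BJ)/def2-SVP in the gas phase for the methoxycarbonyloxy member, 14.6 kcal/mol, is higher than that for the cyanomethyl member, 11.6 kcal/mol.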